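Reacting atoms as drawn, in `Clc1ccc([C:9]#[N+:3][N-:2][C:6]2=[C:5]([CH3:10])CCC2)cc1>>Clc1ccc(/[CH:9]=[N:3]/[N:2]=[C:6]2/CCC[C:5]2=[CH2:10])cc1`: C9 carries a chlorophenyl ring, with the chlorine para to C9, and its only other neighbour is N3. C10 is a methyl carbon on C5, and H10 is one of its three hydrogens. C5 is double-bonded to C6, and both belong to a five-membered carbon ring whose other three members are methylene groups. C6 also bears N2, with the formal negative charge on N2 and the formal positive charge on N3.

As drawn, from left to right, this step is a [1,6] shift of hydrogen from a methyl group, cis to the dipole on the far carbon of the vinyl group, to the nitrile carbon of an N-vinyl nitrile imine, giving an azine.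

This shift is one of two rival steps of this nitrile imine, and this calculation does not show it to beat the other, ring closure to a 4H-pyrazole.

Six heavy atoms lie between the two ends of the shift, in the order C10, C5, C6, N2, N3, C9. H10-C10 breaks and H10-C9 forms. In the product, `[CH2:10]=[C:5]1CCC/[C:6]1=[N:2]/[N:3]=[CH:9]/c1ccc(Cl)cc1`, C10-C5 rises to a double bond, which leaves C10 as a terminal methylene group on the ring. C5-C6 drops to a single bond and C6-N2 rises to a double bond, so C6 ends as the ring carbon of the azine. N3-C9 drops from a triple to a double bond, and C9 now bears the former H10, the chlorophenyl ring and N3. The product carries no formal charges.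

Counted from the reactant at its lowest located minimum: electronic energies, gas phase, geometries from B3LYP-D3(BJ)/def2-SVP throughout.

The barrier of this step: 27.8 kcal/mol at B3LYP/def2-SVP; 25.1 kcal/mol at B3LYP-D3(BJ)/def2-SVP; the move, -2.7 kcal/mol.

In its class the 99 steps computed alike have a median move of -2.5 kcal/mol; the middle eight tenths reach from -3.3 kcal/mol to -0.9 kcal/mol: this step lies inside that span.

To estimate the barrier at B3LYP-D3(BJ)/def2-SVP of a next step computed alike, take its barrier at B3LYP/def2-SVP, add the median of the class and keep 1.6 kcal/mol as allowance; eight of ten or more of the counted steps lay inside.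

With nothing added this step's barriers at B3LYP/def2-SVP and at B3LYP-D3(BJ)/def2-SVP lie 2.7 kcal/mol apart; once the median is added the distance is 0.2 kcal/mol (the sum: 25.3 kcal/mol): within the allowance.

The 99 steps counted include this step.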